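`O=[C:3]1[O:9][CH2:4][CH:2]=[CH:7][C@H:6]1c1ccccn1>>O=[C:3]=[O:9].c1ccc(/[CH:6]=[CH:7]/[CH:2]=[CH2:4])nc1`

`O=[C:3]1[O:9][CH2:4][CH:2]=[CH:7][C@H:6]1C1CC1>>O=[C:3]=[O:9].C1CC1/[CH:6]=[CH:7]/[CH:2]=[CH2:4]`

The two reactions shown share their class: either one, taken from left to right as drawn, is a retro-hetero-Diels-Alder loss of carbon dioxide from a 3,6-dihydro-2-pyranone to a diene.

The single change between the two structures is the group on C6: a 2-pyridyl ring in the 2-pyridyl member, a cyclopropyl ring in the cyclopropyl member. The left-hand side of each reaction is a single molecule, a six-membered ring with one oxygen in the ring. Its ring atoms in sequence are C3, O9, C4, C2, C7 and C6, with a carbonyl oxygen on C3 and a double bond between C7 and C2. The right-hand side holds two molecules: carbon dioxide, made of C3, O9 and the carbonyl oxygen, and an open-chain diene, with C4 as its methylene end and C6 as its other end. C6-C3 and C4-O9 break, so the ring is gone. C6-C7, C2-C4 and O9-C3 each rise to a double bond, and C7-C2 drops to a single bond. The group sits directly on C6 on both sides, so it stands on an atom whose bonds change. C4-O9 lies further off from the group. The 2-pyridyl ring joins C6 through the carbon next to its nitrogen.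

A reaction energy is, for both members, the difference between the separate, relaxed molecules of the two sides, left-hand side subtracted from right-hand side; the level B3LYP-D3(BJ)/def2-SVP and the gas phase are common to the four reaction energies; the same structures, optimised at B3LYP-D3(BJ)/def2-SVP, are used for both kinds of energy, and the harmonic frequencies come from that level; a difference of 1.0 kcal/mol or less is too close to call; above that, the lower reaction energy is the more negative or less positive one; in the zero-point-corrected energy each molecule's electronic energy is raised by the zero-point energy of its harmonic vibrations.

In electronic energy the 2-pyridyl member shows a reaction energy of -4.7 kcal/mol, the cyclopropyl member one of -2.4 kcal/mol; the 2-pyridyl member's reaction energy is the lower of the two, by 2.3 kcal/mol.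

The 2-pyridyl member has a reaction energy of -8.5 kcal/mol in the zero-point-corrected energy, the cyclopropyl member one of -6.2 kcal/mol; the difference comes to 2.3 kcal/mol, and the lower value belongs to the 2-pyridyl member.

The difference, the cyclopropyl member's reaction energy less the 2-pyridyl member's, is itself a reaction energy: that of a formal exchange, the cyclopropyl member's reaction run forwards and the 2-pyridyl member's run backwards.

Between electronic energy and the zero-point-corrected energy the shifts in reaction energy are -3.8 kcal/mol for the 2-pyridyl member, -3.8 kcal/mol for the cyclopropyl member; the difference is +2.3 kcal/mol both times: unchanged to the tenth.

Within the class (300 counted pairs from 247 reactions), one reaction energy shifts by 3.7 kcal/mol and a pair's difference by 0.1 kcal/mol (median sizes); in eight pairs out of ten the difference changes by 0.3 kcal/mol at most; ranking is possible in electronic energy for 215 pairs: in the zero-point-corrected energy the ranking comes out the same in 206, opposite in none, too close to call in 9; the pairs counted for the class include this pair.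

Looking ahead to the next pair of this class, the difference in electronic energy is kept as the estimate in the zero-point-corrected energy, with 0.3 kcal/mol either way covering eight cases out of ten; the ranking is kept in 206 of 215 ranked pairs; one reaction energy alone shifts by 3.7 kcal/mol in the median, at least double the 0.1 kcal/mol of a difference; the counts compare one setting with the other and give no verdict on the harmonic treatment.

The rule holds exactly here: the difference is the same to the tenth at both settings; the ranking is the same both times: the 2-pyridyl member lies lower in electronic energy and in the zero-point-corrected energy.

How often such an estimate holds was counted on some computed cases of the class; for further cases it may hold less often.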